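`C=[C:8]([O:7]C)[NH:2][CH3:3]`

A: Begin with the ring in which the bonds change. It has five members: C8, O7, H3, C3 and N2. In the reactant `C=[C:8]([O:7]C)[NH:2][CH3:3]` four of its five links are already drawn as bonds, namely C8-O7, C8-N2, N2-C3 and C3-H3. The one gap in the ring lies between O7 and H3.

B: So the methyl group on nitrogen gives up a hydrogen, and the methoxy oxygen takes it. What leaves?

A: Methanol, `C[OH:7]`. O7-H3 forms, C8-O7 breaks, C3-H3 breaks. What stays is `C=[C-:8][NH+:2]=[CH2:3]`, drawn with a negative formal charge on C8 and a positive one on N2. The whole change is `C=[C:8]([O:7]C)[NH:2][CH3:3]>>C[OH:7].C=[C-:8][NH+:2]=[CH2:3]`.

B: And the bond between C3 and N2 is drawn single on the left and double on the right.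

A: Yes, C3-N2 rises to a double bond as drawn. The terminal methylene group on C8 is drawn the same on both sides.

B: Then these are my questions. Where on the path does the transition state lie? How high is it? And do the two bonds to H3 change as a pair or one after the other?

A: Two conventions are needed for that. For the energies, energies are given in electronic energy at B3LYP-D3(BJ)/def2-SVP in the gas phase, unless something else is named, and a barrier is counted from the minimum at the reactant end of the path. For the bonds, charges are IAO charges and bond orders are Wiberg bond orders in the IAO basis.

B: Take a point near the reactant end. I want to see how long the link from C8 to the methoxy oxygen is there, and where H3 stands between its carbon and the oxygen.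

A: 26% into the stretch of the path in which the bonds change, the electronic energy at B3LYP-D3(BJ)/def2-SVP in the gas phase stands at 45.3 kcal/mol above the minimum at the reactant end of the path; O7-H3 is 1.91 Å long (bond order 0.04), C8-O7 is 1.89 Å long (0.66), C3-H3 is 1.10 Å long (0.91).

B: Now go on to the top of the profile. There I look at H3 again, at its two distances and at the two bond orders that belong to them, and at what remains between C8 and O7.

A: 64% into that stretch the energy stands at 81.8 kcal/mol; O7-H3 is 1.18 Å long (bond order 0.48), C8-O7 is 2.27 Å long (0.21), C3-H3 is 1.46 Å long (0.43).

B: Is that point the saddle itself?

A: As the calculation locates it, the transition state lies at 64% of the stretch of the path in which the bonds change.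

B: That leaves the question about the hydrogen. It has one bond to give up and one to make. What is their sequence over the whole path?

A: The calculation finds that along the path O7-H3 and C3-H3 change together.

B: Good. Now state the height properly, as a barrier.

A: The calculation gives a barrier of 81.8 kcal/mol in electronic energy above the minimum at the reactant end of the path at B3LYP-D3(BJ)/def2-SVP in the gas phase.

B: And with the second method, on the same geometries?

A: There the calculation gives a barrier of 85.4 kcal/mol in electronic energy above the minimum at the reactant end of the path at ωB97M-V/def2-TZVP//B3LYP-D3(BJ)/def2-SVP in the gas phase.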